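`c1ccc([N+:2](=[CH2:7])[O-:4])cc1.FC(F)(F)[C:9]#[CH:8]`

Let us draw the ring in which the bonds change: C7, N2, O4, C9 and C8, five atoms in all. Three of them come from `c1ccc([N+:2](=[CH2:7])[O-:4])cc1`, where the methylene carbon C7 is doubly bonded to N2, and N2 carries the phenyl group and the negatively charged O4. The other two come from `FC(F)(F)[C:9]#[CH:8]`, where C8 bears a hydrogen and C9 bears the trifluoromethyl group. Two bonds form: C7-C8 is a new bond, and O4-C9 closes the ring. As drawn, C7-N2 drops to a single bond and C8-C9 goes from triple to double. The outcome is `FC(F)(F)[C:9]1=[CH:8][CH2:7][N:2](c2ccccc2)[O:4]1`, a five-membered heterocycle.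

How high is the saddle point that we have to cross? And what do we mean when we say "the barrier" of it? Before any energy goes on the board we fix a convention: what follows is electronic energy at ωB97M-V/def2-TZVP on geometries from B3LYP-D3(BJ)/def2-SVP in the gas phase wherever nothing else is named, with each barrier counted from the separated molecules.

With that settled, the calculation gives a 5.5 kcal/mol barrier in electronic energy above the separated molecules at ωB97M-V/def2-TZVP//B3LYP-D3(BJ)/def2-SVP in the gas phase. Now we walk through the kinds of energy. Including the vibrational ground state, we get a 6.6 kcal/mol barrier in electronic energy with zero-point energy above the separated molecules at ωB97M-V/def2-TZVP//B3LYP-D3(BJ)/def2-SVP in the gas phase. Next on the board comes a 6.2 kcal/mol barrier in enthalpy above the separated molecules at ωB97M-V/def2-TZVP//B3LYP-D3(BJ)/def2-SVP in the gas phase. For that move from the bare energy, going from electronic energy to enthalpy at B3LYP-D3(BJ)/def2-SVP in the gas phase moves the barrier, counted from the separated molecules, by 0.7 kcal/mol, which counts as about the same. Then we turn to free energy, where the computed value is an 18.6 kcal/mol barrier in free energy (harmonic, 1 atm) above the separated molecules at ωB97M-V/def2-TZVP//B3LYP-D3(BJ)/def2-SVP in the gas phase. As a correction in its own right, going from electronic energy to free energy (harmonic, 1 atm) at B3LYP-D3(BJ)/def2-SVP in the gas phase raises the barrier, counted from the separated molecules, by 13.1 kcal/mol. With the other standard state we write a 16.7 kcal/mol barrier in free energy (harmonic, 1 M) above the separated molecules at ωB97M-V/def2-TZVP//B3LYP-D3(BJ)/def2-SVP in the gas phase.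

What do other levels make of the very same geometries? Side by side, the barrier in electronic energy above the separated molecules in the gas phase, always with the saddle point and the minima on both sides as optimised at B3LYP-D3(BJ)/def2-SVP, comes to 0.3 kcal/mol at B3LYP-D3(BJ)/def2-SVP, 1.7 kcal/mol at M06-2X/6-31G(d), 6.3 kcal/mol at ωB97X-D/6-311+G(d,p), 3.1 kcal/mol at ωB97X-D/def2-SVP and 5.5 kcal/mol at ωB97M-V/def2-TZVP. Against the level of the geometry itself, in electronic energy in the gas phase, the change from B3LYP-D3(BJ)/def2-SVP to M06-2X/6-31G(d)//B3LYP-D3(BJ)/def2-SVP raises the barrier, counted from the separated molecules, by 1.4 kcal/mol. Likewise, in electronic energy in the gas phase, the change from B3LYP-D3(BJ)/def2-SVP to ωB97X-D/def2-SVP//B3LYP-D3(BJ)/def2-SVP raises the barrier, counted from the separated molecules, by 2.8 kcal/mol. And with the remaining basis, in electronic energy in the gas phase, the change from B3LYP-D3(BJ)/def2-SVP to ωB97X-D/6-311+G(d,p)//B3LYP-D3(BJ)/def2-SVP raises the barrier, counted from the separated molecules, by 6.0 kcal/mol.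

One item is left, the soft vibrations. In the treatment after Grimme, the entropy of each vibration is placed between that of a harmonic oscillator and that of a free rotor, moving toward the rotor as the vibration gets softer, while zero-point energy and enthalpy stay harmonic. Handled in this way, the same saddle point stands at a 17.7 kcal/mol barrier in free energy (low modes after Grimme, 1 M) above the separated molecules at ωB97M-V/def2-TZVP//B3LYP-D3(BJ)/def2-SVP in the gas phase. At the other standard state we close the column with a 19.6 kcal/mol barrier in free energy (low modes after Grimme, 1 atm) above the separated molecules at ωB97M-V/def2-TZVP//B3LYP-D3(BJ)/def2-SVP in the gas phase.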